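Student: How high is the barrier when these two molecules join to a ring, and what does the transition state look like?

The forecaster reasoned from the drawn structures alone, and its first thought was that the three-atom partner would be highly reactive. The forecaster argued that the frontier orbitals of this partner should lie close in energy. It reasoned that such additions should therefore need only a small climb, and that the saddle point should come early, with the gain in bonding still small there. The forecaster thought that the unsubstituted methylene end of the alkene would be the easier place to reach. It expected the carbon-carbon contact to be the shorter of the two at the saddle point, and it expected the oxygen-carbon contact at the doubly substituted carbon to be the longer one. The barrier was expected to stand above the separated molecules.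

Now let us go through the reaction itself, beginning with what can be read from the drawings. The whole change is `[CH2:6]=[O+:3][O-:1].O=C[C:7](Br)=[CH2:5]>>O=C[C@@:7]1(Br)[O:1][O:3][CH2:6][CH2:5]1`. To fix the names, partner A is `[CH2:6]=[O+:3][O-:1]`, which bears O1, O3 and C6, and partner B is `[CH2:5]=[C:7](Br)C=O`, which bears C5 and C7. In partner B, C7 carries the bromine and the aldehyde group, while C5 is the methylene end of the double bond. In partner A, C6 is a methylene carbon, O3 is the middle oxygen with the formal positive charge, and O1 is the outer oxygen with the formal negative charge. C6-C5 forms and O1-C7 forms. The product `O=C[C@:7]1(Br)[CH2:5][CH2:6][O:3][O:1]1` therefore holds a five-membered ring with two neighbouring oxygens, and C7 is a ring atom that keeps its bromine and its aldehyde group. C6-O3 drops to a single bond and C5-C7 drops to a single bond. The saddle point that was located has the endo shape, with the enal s-trans.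

The geometry comes next, one contact at a time. The optimised saddle point has C6-C5 measuring 2.52 Å at the transition state. On this carbon-carbon distance, the forecast of 2.12 Å for C6-C5 was 0.40 Å too short. For a sense of the distance still to be covered, the ring ends with C6-C5 measuring 1.52 Å at the product end of the path. The other contact appears as O1-C7 measuring 2.59 Å at the transition state. The forecast of 2.45 Å for O1-C7 was 0.14 Å too short, which counts as a hit. In the finished ring the calculation has O1-C7 measuring 1.38 Å at the product end of the path.

Distances say where the atoms stand; bond orders say how much bonding there is. A word on definitions: charges are IAO charges and bond orders are Wiberg bond orders in the IAO basis, at B3LYP-D3(BJ)/def2-SVP. By that measure, the bond order of O1-C7 at the transition state, 0.08, is smaller than that of C6-C5, 0.16. The two bonds that were double in the drawings show a C6-O3 bond order of 1.48 at the transition state and a C5-C7 bond order of 1.72. Set against what each new bond will become, C6-C5 has covered 8% of the way to its product bond order, and O1-C7 has covered 4% of the way to its product bond order. As to where on the path the saddle point lies, the blind forecast that the transition state would be early holds: the transition state is early.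

Only now does your question about the height have its place. The convention first: the level is ωB97M-V/def2-TZVP//B3LYP-D3(BJ)/def2-SVP in the gas phase and the energies are given in electronic energy, unless something else is named; a barrier is counted from the separated molecules. It helps to split the energy of the saddle point into what it costs to bend each partner and what the bent partners give back on meeting. For the cost, the electronic distortion energy of partner A at B3LYP-D3(BJ)/def2-SVP in the gas phase, 1.6 kcal/mol, and that of partner B, 1.1 kcal/mol, are about the same. The return is an electronic interaction energy of -10.8 kcal/mol between the two distorted partners at the transition state at B3LYP-D3(BJ)/def2-SVP in the gas phase. The ring closure as a whole has a reaction energy in electronic energy between the separate, relaxed molecules of the two sides at ωB97M-V/def2-TZVP//B3LYP-D3(BJ)/def2-SVP in the gas phase that comes to -70.8 kcal/mol. For the height itself, the saddle point comes out with a barrier of -5.3 kcal/mol in electronic energy above the separated molecules at ωB97M-V/def2-TZVP//B3LYP-D3(BJ)/def2-SVP in the gas phase. Regarding that height, the blind forecast of 7.0 kcal/mol for the barrier in electronic energy above the separated molecules at ωB97M-V/def2-TZVP//B3LYP-D3(BJ)/def2-SVP in the gas phase was 12.3 kcal/mol too high.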